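The bonds to sort out in `COc1cccc([C:2]([C:7](C)=[CH2:4])=[N+:8]=[N-:6])c1>>COc1cccc([C:2]2=[C:7](C)[CH2:4][N:6]=[N:8]2)c1`: C4-N6 is the new bond, C4-C7 and C2-N8 each drop to a single bond and C7-C2 rises to a double bond. No bond is drawn as breaking, and the product carries one new ring. As drawn, from left to right, this step is a 1,5-electrocyclisation of a vinyldiazo compound to a 3H-pyrazole.

Reading the reactant `[CH2:4]=[C:7](C)[C:2](=[N+:8]=[N-:6])c1cccc(OC)c1` from one end: C4 is a methylene end, doubly bonded to C7. C7 carries a methyl group and is joined to C2. C2 carries the aryl ring with its methoxy group, and also N8, which has the formal plus charge. N6 sits at the terminus with the formal minus charge. In `COc1cccc([C:2]2=[C:7](C)[CH2:4][N:6]=[N:8]2)c1` the ring has five members, C2, C7, C4, N6 and N8, with the methyl group still on C7 and the aryl ring still on C2.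

Note to self on the setup: the saddle point and the minima on both sides were optimised at B3LYP-D3(BJ)/def2-SVP, and every other level here is a single point on those geometries. How high is the saddle point for closing C4-N6? What does each of the other levels give for that barrier, and what does each give for the reaction energy?

What follows is electronic energy at B3LYP-D3(BJ)/def2-SVP in the gas phase wherever nothing else is named, with each barrier counted from the reactant at its lowest located minimum. Closing C4-N6 costs a 24.0 kcal/mol barrier in electronic energy above the reactant at its lowest located minimum at B3LYP-D3(BJ)/def2-SVP in the gas phase.

Two of the single-point levels carry the same functional and differ in basis set. The first of this pair gives a 26.6 kcal/mol barrier in electronic energy above the reactant at its lowest located minimum at M06-2X/6-31G(d)//B3LYP-D3(BJ)/def2-SVP in the gas phase. Its partner gives a 27.3 kcal/mol barrier in electronic energy above the reactant at its lowest located minimum at M06-2X/6-311+G(d,p)//B3LYP-D3(BJ)/def2-SVP in the gas phase. The remaining two share a basis set and differ in functional. One of them yields a 23.8 kcal/mol barrier in electronic energy above the reactant at its lowest located minimum at PBE0-D3(BJ)/def2-TZVP//B3LYP-D3(BJ)/def2-SVP in the gas phase. The other yields a 26.3 kcal/mol barrier in electronic energy above the reactant at its lowest located minimum at ωB97X-D/def2-TZVP//B3LYP-D3(BJ)/def2-SVP in the gas phase.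

Now the far end of the path, the finished ring against the open chain. The closure starts from a reaction energy in electronic energy between the reactant and the product, each at its lowest located minimum at B3LYP-D3(BJ)/def2-SVP in the gas phase that comes to -11.1 kcal/mol. The pair with the shared functional brings a reaction energy in electronic energy between the reactant and the product, each at its lowest located minimum at M06-2X/6-31G(d)//B3LYP-D3(BJ)/def2-SVP in the gas phase that comes to -16.4 kcal/mol, and then a reaction energy in electronic energy between the reactant and the product, each at its lowest located minimum at M06-2X/6-311+G(d,p)//B3LYP-D3(BJ)/def2-SVP in the gas phase that comes to -14.4 kcal/mol. The pair with the shared basis set brings a reaction energy in electronic energy between the reactant and the product, each at its lowest located minimum at PBE0-D3(BJ)/def2-TZVP//B3LYP-D3(BJ)/def2-SVP in the gas phase that comes to -15.6 kcal/mol, and then a reaction energy in electronic energy between the reactant and the product, each at its lowest located minimum at ωB97X-D/def2-TZVP//B3LYP-D3(BJ)/def2-SVP in the gas phase that comes to -15.3 kcal/mol.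

Back to the barrier, level by level, in the same order, each set against the level of the geometry. For the first single point, from B3LYP-D3(BJ)/def2-SVP to M06-2X/6-31G(d)//B3LYP-D3(BJ)/def2-SVP the barrier, counted from the reactant at its lowest located minimum, rises by 2.6 kcal/mol; both barriers are in electronic energy in the gas phase. For its partner, from B3LYP-D3(BJ)/def2-SVP to M06-2X/6-311+G(d,p)//B3LYP-D3(BJ)/def2-SVP the barrier, counted from the reactant at its lowest located minimum, rises by 3.3 kcal/mol; both barriers are in electronic energy in the gas phase. On to the shared basis set: from B3LYP-D3(BJ)/def2-SVP to PBE0-D3(BJ)/def2-TZVP//B3LYP-D3(BJ)/def2-SVP the barrier, counted from the reactant at its lowest located minimum, moves by 0.2 kcal/mol, which counts as about the same; both barriers are in electronic energy in the gas phase. And for the final level, from B3LYP-D3(BJ)/def2-SVP to ωB97X-D/def2-TZVP//B3LYP-D3(BJ)/def2-SVP the barrier, counted from the reactant at its lowest located minimum, rises by 2.3 kcal/mol; both barriers are in electronic energy in the gas phase.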